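Two bonds have to be made in `CC[C:5]#[N+:3][CH2-:2].CCN(C)[C:6]#[N:7]>>CCN(C)[C:6]1=[N:7][CH2:2][N:3]=[C:5]1CC`, C5-C6 and C2-N7, and the drawing breaks none. The step drawn here, read from left to right, is a 1,3-dipolar cycloaddition of a nitrile ylide to a cyano group. The nitrile ylide `[CH2-:2][N+:3]#[C:5]CC` is a chain of three atoms, C2, N3 and C5. C2 is a methylene end with a formal negative charge, N3 bears a formal positive charge, and C5 carries an ethyl group and stands triple-bonded to N3. The other reactant, `CCN(C)[C:6]#[N:7]`, holds the cyano group, with C6 triple-bonded to N7, and C6 carries a nitrogen atom substituted by one ethyl and one methyl group. The product `CC[C:5]1=[N:3][CH2:2][N:7]=[C:6]1N(C)CC` is one neutral molecule with a five-membered ring, made of C6, N7, C2, N3 and C5. The new bond C5-C6 joins the carbon end of the ylide to the cyano carbon, and the new bond C2-N7 joins its methylene end to the cyano nitrogen. C6-N7 is drawn as a triple bond on the reactant side and as a double bond on the product side, and the link between N3 and C5 is drawn the same way. The formal charges at C2 and N3 are gone from the product as drawn. Throughout this class two molecules become one; a single level serves throughout, B3LYP-D3(BJ)/def2-SVP in the gas phase, for geometries and harmonic frequencies too; for both reaction energies the reactant side's energy is taken off the product side's: a difference between the separate, relaxed molecules of the two sides. In electronic energy the reaction energy is -69.0 kcal/mol, with zero-point energy -63.3 kcal/mol: this step's correction comes to +5.7 kcal/mol. Every vibration keeps some energy even at absolute zero, its zero-point energy, and the correction is the change of that energy; two molecules end as one, so free motion has turned into further vibrations, and the product side holds more zero-point energy. For the 30,156 computed steps of whatever class in which two molecules become one, the largest with 28 non-hydrogen atoms, the median of the corrections is +4.5 kcal/mol and four in five fall between +3.4 kcal/mol and +5.6 kcal/mol; where no class is known, the rule by the count of molecules serves: add 4.5 kcal/mol to the electronic reaction energy and keep a margin of 1.1 kcal/mol. That margin comes from the classes counted, most of them cycloadditions, and holds less often outside them. Taken by itself, this class has 54 counted steps with a median correction of +5.3 kcal/mol, and +5.0 kcal/mol to +5.9 kcal/mol holds four in five; the step told here stands inside that range. On a further step of the class the estimate of the reaction energy with zero-point energy is its electronic reaction energy plus 5.3 kcal/mol, with a margin of 0.6 kcal/mol, that range's farthest reach from its median, which covers at least four in five of the counted steps; what the margin covers is the correction's spread, not the error of a reaction energy. Here the rule by the count of molecules yields -64.5 kcal/mol and the calculation -63.3 kcal/mol: a gap of 1.2 kcal/mol, outside that rule's margin of 1.1 kcal/mol. By the class's median, -69.0 kcal/mol plus 5.3 kcal/mol, the estimate for this step is -63.7 kcal/mol: a gap of 0.4 kcal/mol to the computed -63.3 kcal/mol, inside the class's margin of 0.6 kcal/mol; here the class's rule comes nearer.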